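`C[C:8]1=[C:2](OC(F)(F)F)[C@H:4]2CC[C@@H:6]1[C:5]2=[O:7]`

Notes to self, starting with what sits where. C2 carries the trifluoromethoxy group, and C8, its partner in the ring double bond, carries a methyl group. C4 is the bridgehead next to C2, C6 is the bridgehead next to C8, and each bears one hydrogen. A saturated chain of two methylene carbons runs from C4 to C6. The third link between the bridgeheads is C5, the carbonyl carbon, double-bonded to O7, so C5 is a one-atom bridge flanked by C4 and C6.

The step as drawn: `C[C:8]1=[C:2](OC(F)(F)F)[C@H:4]2CC[C@@H:6]1[C:5]2=[O:7]>>C[C:8]1=[CH:6]CC[CH:4]=[C:2]1OC(F)(F)F.[C-:5]#[O+:7]`.

The step drawn here, read from left to right, is a cheletropic loss of carbon monoxide from a cyclic ketone to a diene.

Reading the two sides against each other: C4-C5 and C6-C5 break, and C5 leaves with O7. C5-O7 rises to a triple bond as drawn. C4-C2 and C8-C6 each rise to a double bond, and C2-C8 drops to a single bond. The diene that stays behind, `CC1=CCCC=C1OC(F)(F)F`, has a six-membered ring.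

From the structures alone, the forecaster reasoned that the step should be strongly driven because a very stable small molecule would leave and a conjugated diene would appear. The forecaster judged that this drive should keep the barrier down, and it expected an early transition state with the two bonds only moderately stretched and the carbonyl fragment still roughly in place. The forecaster argued that the two bonds to C5 should differ because the alkene carries different groups at its two ends. Stretching a bond from C5 would give its bridgehead allylic character spread across the alkene to the far carbon. Lengthening C6-C5 would put the electron-poor allylic end on C2, where the oxygen could donate into it. Lengthening C4-C5 would put that end on C8, where only the methyl group would help. The forecaster concluded that the oxygen should be the stronger influence and that C6-C5 should run ahead of C4-C5. It expected a single transition state all the same, in one concerted stage with no intermediate.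

Now the path itself, walked from the reactant end. Barriers are counted from the minimum at the reactant end of the path; unless something else is named they are given in electronic energy, in the gas phase, at B3LYP-D3(BJ)/def2-SVP. By bond order is meant the Wiberg bond order in the IAO basis.

Where on the way does the transition state sit? The transition state lies at 48% of the stretch of the path in which the bonds change. And what is left of the two bonds to C5 at that spot? At 48% of the stretch of the path in which the bonds change the electronic energy at B3LYP-D3(BJ)/def2-SVP in the gas phase is 34.4 kcal/mol above the minimum at the reactant end of the path, with C4-C5 at 2.11 Å (bond order 0.39), C6-C5 at 2.07 Å (0.41). Its position, then: the blind forecast that the transition state would be early does not hold: judged by how far the bond changes have come, the transition state is central.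

Next question: how high is that saddle point? The climb to it comes to a 34.4 kcal/mol barrier in electronic energy above the minimum at the reactant end of the path at B3LYP-D3(BJ)/def2-SVP in the gas phase. Beside that figure stands a 37.4 kcal/mol barrier in electronic energy above the minimum at the reactant end of the path at ωB97M-V/def2-TZVP//B3LYP-D3(BJ)/def2-SVP in the gas phase. The blind forecast of 18.0 kcal/mol for the barrier in electronic energy above the minimum at the reactant end of the path at B3LYP-D3(BJ)/def2-SVP in the gas phase came out 16.4 kcal/mol too low.

How do the two bonds to C5 share the work? Take them one at a time. C4-C5 reaches half of its change at 43% of the stretch of the path in which the bonds change, and C6-C5 reaches half of its change at 45% of that stretch. C4-C5 and C6-C5 are about equally far along at the transition state. On the sequence of these two bonds, the blind forecast that C6-C5 would change before C4-C5 along the path stays open: the calculation does not settle it. The forecast that the path would run in one stage holds: the path has a single stage.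

Past the saddle point, the things to read are still the lengths and orders of the two bonds to C5, now close to the far edge of the stretch. At 97% of the stretch of the path in which the bonds change the electronic energy at B3LYP-D3(BJ)/def2-SVP in the gas phase is 19.0 kcal/mol above the minimum at the reactant end of the path, with C4-C5 at 2.63 Å (bond order 0.05), C6-C5 at 2.62 Å (0.06). At 97% of that stretch the path is not yet at its end: the energy there lies 12.0 kcal/mol above the minimum at the product end of the path. The full step has a reaction energy of 7.0 kcal/mol in electronic energy between the minima at the two ends of the path at B3LYP-D3(BJ)/def2-SVP in the gas phase. The blind forecast that the step would be strongly driven does not hold in electronic energy at this level: the step is uphill.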